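`C[O:1][C:9][CH2:4]c1ccco1`

H4-C9 has to form and H4-C4 has to break in `C[O:1][C:9][CH2:4]c1ccco1>>C[O:1]/[CH:9]=[CH:4]\c1ccco1`. As drawn, from left to right, this step is a 1,2-shift of hydrogen in a singlet carbene. The drawing gives the surroundings of these bonds. In the reactant, C9 is bonded to O1 of the methoxy group and to C4, and to nothing else. C4 carries the furan ring, H4 and one further hydrogen. In the product, C9 holds O1, C4 and the former H4, while C4 keeps the furan ring and its remaining hydrogen. C4-C9 rises to a double bond, and O1-C9 is drawn single on both sides.

That much is bookkeeping, and it leaves the real questions open. Does the path stop at an intermediate on the way? Where does the saddle point lie between the two ends? How much does the step cost, and where does it finish?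

A stretched bond can only be judged against an unstretched one, so the reference distances come next. The two ends of the path have an H4-C4 distance of 1.11 Å at the reactant end of the path and an H4-C9 distance of 1.10 Å at the product end of the path. And at the saddle point? H4-C9 at the transition state, 1.35 Å, and H4-C4, 1.33 Å, are about the same.

Distances are one measure and bond orders another, and the charges are IAO charges and the bond orders are of Wiberg's kind, in the IAO basis, at B3LYP-D3(BJ)/def2-SVP. What do the two bonds to H4 carry at this point? The transition state has an H4-C9 bond order of 0.44 at the transition state and an H4-C4 bond order of 0.45. How far has each of them travelled? H4-C9 stands at 45% of its change in bond order, and H4-C4 stands at 50% of its change in bond order. For the pair, on average the two forming and breaking bonds stand at 47% of their change in bond order, with a synchronicity of 0.95 at the transition state.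

The two bonds to H4 are not the whole story, and the link between the carbons and the bond to oxygen need checking too. The same structure carries a C4-C9 bond order of 1.36 at the transition state and an O1-C9 bond order of 1.17.

Which carbon gives up electrons as the hydrogen crosses, and which takes them up? The calculation has C4 with a charge of -0.28 e at the reactant end of the path and C9 with a charge of -0.05 e. Its saddle point has C4 with a charge of -0.18 e at the transition state and C9 with a charge of -0.14 e.

Now the location on the path, which the earlier questions left open. In the calculation, the saddle point is central, and the path runs in one stage.

Energy is the last thing to ask about, and its terms need fixing: barriers are counted from the minimum at the reactant end of the path; unless something else is named they are given in electronic energy, in the gas phase, at ωB97M-V/def2-TZVP//B3LYP-D3(BJ)/def2-SVP. How high is the climb? The calculation puts it at a barrier of 18.9 kcal/mol in electronic energy above the minimum at the reactant end of the path at ωB97M-V/def2-TZVP//B3LYP-D3(BJ)/def2-SVP in the gas phase. And where does the step finish? Its end comes at a -43.5 kcal/mol reaction energy in electronic energy between the minima at the two ends of the path at ωB97M-V/def2-TZVP//B3LYP-D3(BJ)/def2-SVP in the gas phase.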